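`O=C(c1cccc([C:6]#[N+:5][S-:2])c1)C(F)(F)F.C[CH:1]=[CH2:4]>>C[C@H:1]1[S:2][N:5]=[C:6](c2cccc(C(=O)C(F)(F)F)c2)[CH2:4]1`

`COCc1cccc([C:6]#[N+:5][S-:2])c1.C[CH:1]=[CH2:4]>>COCc1cccc([C:6]2=[N:5][S:2][C@H:1](C)[CH2:4]2)c1`

Each of the two reactions drawn here, read from left to right, is a 1,3-dipolar cycloaddition of a nitrile sulfide to an alkene.

Single change between the two drawings: the substituent on the aryl ring. The trifluoroacetyl member carries a trifluoroacetyl group there, a ketone carbonyl joined to the ring on one side and to a trifluoromethyl group on the other. The methoxymethyl member carries a methoxymethyl group in that spot, a methylene joined to the ring and to the oxygen of a methoxy group. Everything else is shared. Position of the group: meta to the ring carbon that bears C6, so it stands on no reacting atom and on no neighbour of one; the aryl ring lies between it and C6.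

Now the partners. Each dipole is the chain of C6, N5 and S2: C6 is attached to the aryl ring and triple-bonded to N5, with a formal positive charge on N5 and a formal negative charge on S2. The alkene is propene in both reactions: C1 is the alkene carbon bearing the methyl group, C4 the methylene end. C6-C4 forms and S2-C1 forms; as drawn, no bond breaks. C4-C1 drops to a single bond. C6-N5 is drawn triple on the left and double on the right. The products carry no formal charges. Each product is a five-membered ring of S2, N5, C6, C4 and C1, with the aryl ring and its group on C6 and the methyl group on C1, a stereocentre.

A gap is called only where it is larger than 1.0 kcal/mol; a barrier means, for both members, the height above the separated molecules; the level and the medium stay the same throughout: B3LYP-D3(BJ)/def2-SVP, in the gas phase; both kinds of energy are asked on one set of geometries, optimised at B3LYP-D3(BJ)/def2-SVP, with the harmonic frequencies from there; 298.15 K and 1 atm, ideal gas, are the conditions of the free energies; at the saddle point the two molecules move as one: of two molecules' translation and rotation only one molecule's is left, and the free energy counts that loss where the electronic energy does not.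

The trifluoroacetyl member's barrier stands at 3.6 kcal/mol and the methoxymethyl member's at 5.0 kcal/mol in electronic energy: the trifluoroacetyl member has the lower one, by 1.4 kcal/mol.

The trifluoroacetyl member comes to a barrier of 16.9 kcal/mol in free energy, the methoxymethyl member to one of 18.0 kcal/mol, a gap of 1.1 kcal/mol with the trifluoroacetyl member as the lower.

With the change of the kind of energy the trifluoroacetyl member's barrier moves by +13.3 kcal/mol and the methoxymethyl member's by +13.0 kcal/mol; the gap, the methoxymethyl member's barrier less the trifluoroacetyl member's, goes from +1.4 kcal/mol to +1.1 kcal/mol: a move of 0.3 kcal/mol.

For the 522 pairs counted in this class, which 364 reactions make up, a gap moves by 0.5 kcal/mol in the median where a barrier moves by 13.0 kcal/mol (sizes alone), and by 1.0 kcal/mol or less in eight pairs of ten; among the 284 pairs with a called gap in electronic energy the order is the same in free energy for 229, the other way round for 1 and too close to call for 54; this pair is among those counted.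

If a further pair of this class is in question, the gap in free energy is usually found within 1.0 kcal/mol of the gap in electronic energy; a single barrier is another matter: its median move, 13.0 kcal/mol, is at least twice the gap's, 0.5 kcal/mol; these numbers are on the change of the kind of energy alone, not on how true the harmonic treatment is.

Here the gap moves by 0.3 kcal/mol and so lies within the 1.0 kcal/mol that eight of ten keep; the trifluoroacetyl member has the lower barrier in electronic energy and in free energy alike: the order holds.

How often such an estimate holds was counted on some computed cases of the class; for further cases it may hold less often.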